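The bonds to be made in `CC[C:6](C)=[C:3]=O.CC[C:8](C)=[C:7]=O>>CC[C@@:6]1(C)[C:3](=O)[C@:8](C)(CC)[C:7]1=O` are C6-C7 and C3-C8, and C6-C3 and C8-C7 each drop to a single bond. The step drawn here, read from left to right, is a [2+2] cycloaddition of two ketenes to a cyclobutane-1,3-dione. The two partners are the same molecule, with an ethyl and a methyl group on the carbon that will become a ring atom. In the product, C6 and C8 each carry both of these groups, and C3 and C7 each keep their oxygen as a carbonyl group. One saddle point connects the two ends of this step, yet how high is its barrier? Which kind of energy is meant, and from which starting point is the climb counted?

A common convention comes first: barriers are counted from the separated molecules; unless something else is named they are given in electronic energy, in the gas phase, at ωB97M-V/def2-TZVP//B3LYP-D3(BJ)/def2-SVP. On that footing the step has a barrier of 18.4 kcal/mol in electronic energy above the separated molecules at ωB97M-V/def2-TZVP//B3LYP-D3(BJ)/def2-SVP in the gas phase.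

Zero-point energy is the first addition to the bare electronic energy. It brings the step to a barrier of 19.8 kcal/mol in electronic energy with zero-point energy above the separated molecules at ωB97M-V/def2-TZVP//B3LYP-D3(BJ)/def2-SVP in the gas phase. Enthalpy is the next kind. Here the step has a barrier of 18.9 kcal/mol in enthalpy above the separated molecules at ωB97M-V/def2-TZVP//B3LYP-D3(BJ)/def2-SVP in the gas phase. Free energy comes after that, in its plain harmonic form. The calculation assigns a barrier of 33.9 kcal/mol in free energy (harmonic, 1 atm) above the separated molecules at ωB97M-V/def2-TZVP//B3LYP-D3(BJ)/def2-SVP in the gas phase.

The treatment of low modes after Grimme gives each vibration an entropy between that of a harmonic oscillator and that of a free rotor, the closer to the rotor the softer the vibration, while zero-point energy and enthalpy stay harmonic. With that treatment the step has a barrier of 34.2 kcal/mol in free energy (low modes after Grimme, 1 atm) above the separated molecules at ωB97M-V/def2-TZVP//B3LYP-D3(BJ)/def2-SVP in the gas phase.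

The standard state is the last choice among the kinds of energy. The harmonic treatment then gives a barrier of 32.0 kcal/mol in free energy (harmonic, 1 M) above the separated molecules at ωB97M-V/def2-TZVP//B3LYP-D3(BJ)/def2-SVP in the gas phase. The treatment after Grimme gives a barrier of 32.3 kcal/mol in free energy (low modes after Grimme, 1 M) above the separated molecules at ωB97M-V/def2-TZVP//B3LYP-D3(BJ)/def2-SVP in the gas phase.

The starting point is a separate choice, and the count can also begin where the two partners have already met. Counted this way, the step has a barrier of 22.3 kcal/mol in electronic energy above the complex of the two partners at ωB97M-V/def2-TZVP//B3LYP-D3(BJ)/def2-SVP in the gas phase. The corresponding figure for the standard state of the previous paragraph is a barrier of 28.0 kcal/mol in free energy (harmonic, 1 M) above the complex of the two partners at ωB97M-V/def2-TZVP//B3LYP-D3(BJ)/def2-SVP in the gas phase.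

How far apart do the two starting points lie? Counted from the complex of the two partners the barrier in electronic energy at B3LYP-D3(BJ)/def2-SVP in the gas phase is 6.2 kcal/mol higher than counted from the separated molecules. One caution: in a basis of this size each partner borrows the other's basis functions once the two are close, which lowers the complex and the transition state by a few kcal/mol against the separated molecules (basis-set superposition).

Where does the step lead? The path closes with a reaction energy in electronic energy between the minima at the two ends of the path at B3LYP-D3(BJ)/def2-SVP in the gas phase that comes to -27.3 kcal/mol. The second figure for the same two ends is a reaction energy in electronic energy between the minima at the two ends of the path at ωB97M-V/def2-TZVP//B3LYP-D3(BJ)/def2-SVP in the gas phase that comes to -29.9 kcal/mol.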